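To be made in `CC(C)C[C:4]1=[CH:3][CH2:10][CH:2]=[C:5](C)[CH2:1]1>>CC(C)C[c:4]1[cH:3][cH:10][cH:2][c:5](C)[cH:1]1.[H][H]` is H10-H1; to be broken are H10-C10 and C1-H1.

As drawn, from left to right, this step is a loss of dihydrogen from a cyclohexa-1,4-diene to an arene.

What is the molecule on the left? It is a six-membered carbon ring with two double bonds. C10 and C1 are its two methylene carbons, across the ring from each other, and each carries two hydrogens: H10 is one of the pair on C10, H1 one of the pair on C1. An isobutyl group stands on C4 and a methyl group on C5.

What stands on the right? Two molecules: the arene, a benzene ring with its isobutyl and methyl groups meta to each other, and dihydrogen, made of H10 and H1.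

What sits at the two carbons that give up a hydrogen? Hydrogen alone: neither C10 nor C1 bears a carbon substituent, and each has one hydrogen left in the arene.

What becomes of the ring bonds? C10-C2, C10-C3, C5-C1 and C1-C4, drawn single in the diene, gain double-bond character. C4-C3 and C2-C5, the double bonds of the diene, are drawn as bonds of the benzene ring in the arene.

In this class one molecule becomes two; energies, geometries and harmonic frequencies alike come from B3LYP-D3(BJ)/def2-SVP, gas phase; the two reaction energies told here are taken between the separate, relaxed molecules of the two sides, as the product side's energy less the reactant side's; free energies are for ideal gases at 298.15 K, each species at 1 atm.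

A correction of -15.1 kcal/mol leads from this step's reaction energy of 0.0 kcal/mol in electronic energy to -15.1 kcal/mol in free energy.

By itself the entropy term is -9.4 kcal/mol: each of the two products has translation and rotation of its own, where the one reactant had a single share; the rest of the correction, -5.7 kcal/mol, is zero-point energy and thermal enthalpy.

Taking every class together, over 8,144 computed steps in which one molecule becomes two, none larger than 24 non-hydrogen atoms, the corrections have their median at -15.1 kcal/mol; -17.1 kcal/mol to -13.3 kcal/mol holds four in five; where no class is known, take 15.1 kcal/mol off the electronic reaction energy and keep a margin of 2.0 kcal/mol. The margin is too narrow for some kinds of splitting, though, which take off about 18 kcal/mol.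

In this one class 117 steps are counted: median correction -13.8 kcal/mol, four fifths of them between -15.3 kcal/mol and -13.3 kcal/mol; this step lies inside that range.

The reaction energy in free energy of a further step of this class is estimated by its electronic reaction energy less 13.8 kcal/mol, the margin being 1.5 kcal/mol, as far as that range reaches from the median; both margins are on the correction between the two kinds of energy, neither on the level's own error.

For this step the coarser estimate, -15.1 kcal/mol, meets the computed value to the tenth.

With the class known, 0.0 kcal/mol less 13.8 kcal/mol comes to -13.8 kcal/mol, which leaves 1.3 kcal/mol to the computed -15.1 kcal/mol, inside the class's margin of 1.5 kcal/mol; here the coarser rule comes nearer.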